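The drawing `CC(C)(C)/[CH:6]=[CH:9]/[CH2:3][Si:1](F)(F)F>>CC(C)(C)[C@H:6]([CH:9]=[CH2:3])[Si:1](F)(F)F` puts three fluorines on silicon Si1, whose fourth substituent in the reactant is the methylene carbon C3. C3 is joined by a single bond to C9, and C9 by a double bond to C6. C9 and C6 each bear one hydrogen, and C6 also carries a tert-butyl group. Across the double bond, the tert-butyl group and C3 stand trans. The reactant is a chain of three carbons, C3, C9 and C6, with the trifluorosilyl group at one end and the tert-butyl group at the other. In the reaction, the trifluorosilyl group travels from one end of this chain to the other: Si1-C6 forms and Si1-C3 breaks in the same step. The double bond shifts in the opposite sense, as C3-C9 rises to a double bond and C9-C6 drops to a single bond. New in the product is a stereocentre at C6, which now bears silicon beside its tert-butyl group and hydrogen, and a terminal methylene end at C3, which has lost its silicon.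

The numbers of 34 reactions of our own computing, each, as drawn, a 1,3-silyl shift of an allylsilane, stand together on a card (a summary in numbers, counted over reactions of one class) of this reaction's class; all of them start from an allylsilane with an (E) group at position 3 and three fluorines on silicon. Electronic energies throughout, at ωB97M-V/def2-TZVP//B3LYP-D3(BJ)/def2-SVP in the gas phase; barriers are measured from the minimum at the reactant end of the path. 47.0 kcal/mol is the card's median barrier, and 44.6 kcal/mol to 50.2 kcal/mol holds eight of ten of its barriers. With each member left out in turn, the median of the others misses its barrier by 1.5 kcal/mol on the mean and comes within two kcal/mol for 71% of them. The card's estimate for this reaction, made without it, comes to 47.0 kcal/mol. This reaction's own calculation finds a barrier of 46.8 kcal/mol. This barrier lies inside the span in which eight of ten of the card's barriers lie. Estimate and calculation lie 0.2 kcal/mol apart, the estimate too high; on the mean the card errs by 1.5 kcal/mol, so this miss is the smaller. At the saddle point, Si1-C6: between 2.14 Å and 2.20 Å in eight of ten of the card's reactions, 2.18 Å by the card's estimate, 2.16 Å in the calculation; Si1-C3: between 2.15 Å and 2.23 Å in eight of ten of the card's reactions, 2.21 Å by the card's estimate, 2.15 Å in the calculation.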